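`C[C:7]#[C:6]C.Fc1c(F)c(F)c([S:4][OH:5])c(F)c1F>>C/[CH:7]=[C:6](\C)[S@:4](c1c(F)c(F)c(F)c(F)c1F)=[O:5]`

`C[C:7]#[C:6]C.C[Si](C)(C)C[S:4][OH:5]>>C[Si](C)(C)C[S@:4](/[C:6](C)=[CH:7]/C)=[O:5]`

As drawn, from left to right, either reaction is a syn addition of a sulfenic acid to an alkyne over five centres, giving the vinyl sulfoxide.

The single change between the two drawings is the group on S4. In the pentafluorophenyl member that group is a benzene ring joined to S4 through one ring carbon, with a fluorine on each of the other five ring carbons. In the (trimethylsilyl)methyl member it is a methylene carbon joined to S4, and that carbon carries a silicon atom bearing three methyl groups. The rest of the drawing is shared. The alkyne partner in both members is a chain of four carbons, with the triple bond C7-C6 in the middle and a methyl group on each of C7 and C6. The other partner is the sulfenic acid, in which S4 holds O5 and O5 holds the hydrogen H5. In both members C7-H5 forms, C6-S4 forms and O5-H5 breaks. The triple bond C7-C6 becomes a double bond, with the former H5 on C7 and S4 on C6. The changed group sits directly on S4, an atom that gains a bond. Each product is a vinyl sulfoxide: S4 bears O5, drawn with a double bond, along with the changed group and the alkene carbon C6.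

The numbers compared are electronic energies in the gas phase; two barriers that lie 1.0 kcal/mol or less apart count as too close to call; the two barriers have the same kind of zero: the separated molecules; each structure is the one optimised at B3LYP-D3(BJ)/def2-SVP, whatever the level of its energy.

The pentafluorophenyl member comes to a barrier of 12.9 kcal/mol at B3LYP-D3(BJ)/def2-SVP, the (trimethylsilyl)methyl member to one of 9.3 kcal/mol; between the two lies a gap of 3.6 kcal/mol, the (trimethylsilyl)methyl member being the lower.

The pentafluorophenyl member's barrier stands at 14.4 kcal/mol and the (trimethylsilyl)methyl member's at 11.3 kcal/mol at B3LYP-D3(BJ)/def2-TZVP: the two lie 3.1 kcal/mol apart, and the (trimethylsilyl)methyl member has the lower barrier.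

From B3LYP-D3(BJ)/def2-SVP to B3LYP-D3(BJ)/def2-TZVP the pentafluorophenyl member's barrier moves by +1.5 kcal/mol and the (trimethylsilyl)methyl member's by +2.0 kcal/mol; taken as the (trimethylsilyl)methyl member's barrier less the pentafluorophenyl member's, the gap is -3.6 kcal/mol at B3LYP-D3(BJ)/def2-SVP and -3.1 kcal/mol at B3LYP-D3(BJ)/def2-TZVP, a move of 0.5 kcal/mol.

Over 212 counted pairs, made of 169 reactions of this class, the same change of level moves a barrier by 1.8 kcal/mol in the median and a pair's gap by 0.3 kcal/mol, sizes without sign; eight of ten gaps move by 0.6 kcal/mol or less; among the 99 pairs with a called gap at B3LYP-D3(BJ)/def2-SVP the order is the same at B3LYP-D3(BJ)/def2-TZVP for 86, the other way round for none and too close to call for 13; the count takes in this pair too.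

If a further pair of this class is in question, the estimate of the gap at B3LYP-D3(BJ)/def2-TZVP is the gap at B3LYP-D3(BJ)/def2-SVP, to within 0.6 kcal/mol in eight cases of ten; against a gap's 0.3 kcal/mol, a barrier's own median move is 1.8 kcal/mol: twice as much or more; none of these numbers says how accurate either level is.

Here the gap moves by 0.5 kcal/mol, which is within the allowance of 0.6 kcal/mol; the order of the two holds, with the (trimethylsilyl)methyl member the lower at B3LYP-D3(BJ)/def2-SVP as at B3LYP-D3(BJ)/def2-TZVP.

How often such an estimate holds was counted on some computed cases of the class; for further cases it may hold less often.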